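For the step `CC(=O)N[C@]1(C)C[C@H:4]2[CH:1]=[N:9][C@:2]1(C)[N:6]=[N:8]2>>CC(=O)N[C@]1(C)C[CH:4]=[CH:1][N:9]=[C:2]1C.[N:8]#[N:6]`, how high is the barrier, and which number deserves that name? C2 carries a methyl group and is bonded to N6, N9 and the ring carbon that bears a second methyl group and the acetamide group. C4 carries one hydrogen and is bonded to N8, C1 and a methylene carbon. N6 and N8 form the azo bridge between C2 and C4, and C1 and N9 are joined by a double bond. C2-N6 and N8-C4 break, and N6 and N8 leave as dinitrogen. In the drawn product, C4-C1 and C2-N9 are double bonds and C1-N9 is a single bond.

The step drawn here, read from left to right, is a retro-Diels-Alder loss of dinitrogen from the bicyclic adduct of an azine and an alkene.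

From the structures one would expect the two carbon-nitrogen bonds to lengthen together in a concerted fragmentation, since the imine bridge already holds a double bond. The forecaster reasoned that the methyl group and conjugation should stabilize the character developing at C2. It expected the developing p orbital at C4 to be conjugated as well. It expected a barrier below those of fragmentations lacking such help. The forecaster argued that the step should release energy because two sigma bonds would be traded for the extra pi bonds of dinitrogen and the conjugated product. It also expected the change from one molecule to two to help.

The level is ωB97M-V/def2-TZVP//B3LYP-D3(BJ)/def2-SVP in the gas phase and the energies are given in electronic energy, unless something else is named; a barrier is counted from the reactant at its lowest located minimum. The calculation finds a 10.6 kcal/mol barrier in electronic energy above the reactant at its lowest located minimum at ωB97M-V/def2-TZVP//B3LYP-D3(BJ)/def2-SVP in the gas phase. The blind forecast of 29.0 kcal/mol for the barrier in electronic energy above the reactant at its lowest located minimum at ωB97M-V/def2-TZVP//B3LYP-D3(BJ)/def2-SVP in the gas phase was 18.4 kcal/mol too high.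

The ladder of energy kinds starts with the zero-point term, which gives an 8.7 kcal/mol barrier in electronic energy with zero-point energy above the reactant at its lowest located minimum at ωB97M-V/def2-TZVP//B3LYP-D3(BJ)/def2-SVP in the gas phase. The next rung holds a 9.1 kcal/mol barrier in enthalpy above the reactant at its lowest located minimum at ωB97M-V/def2-TZVP//B3LYP-D3(BJ)/def2-SVP in the gas phase. The free energy of activation is the enthalpy of activation minus the temperature times the entropy of activation, taken between the saddle point and the reactant. The harmonic treatment gives an 8.1 kcal/mol barrier in free energy (harmonic, 1 atm) above the reactant at its lowest located minimum at ωB97M-V/def2-TZVP//B3LYP-D3(BJ)/def2-SVP in the gas phase. The other standard state gives an 8.1 kcal/mol barrier in free energy (harmonic, 1 M) above the reactant at its lowest located minimum at ωB97M-V/def2-TZVP//B3LYP-D3(BJ)/def2-SVP in the gas phase. Treating the low modes differently gives an 8.3 kcal/mol barrier in free energy (low modes after Grimme, 1 atm) above the reactant at its lowest located minimum at ωB97M-V/def2-TZVP//B3LYP-D3(BJ)/def2-SVP in the gas phase. Its counterpart for the other standard state is an 8.3 kcal/mol barrier in free energy (low modes after Grimme, 1 M) above the reactant at its lowest located minimum at ωB97M-V/def2-TZVP//B3LYP-D3(BJ)/def2-SVP in the gas phase.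

From where is the barrier counted? The path begins at a minimum of its own. Counted from there, the calculation has a 10.6 kcal/mol barrier in electronic energy above the minimum at the reactant end of the path at ωB97M-V/def2-TZVP//B3LYP-D3(BJ)/def2-SVP in the gas phase.

Now for where the step leads. The path has a reaction energy in electronic energy between the minima at the two ends of the path at ωB97M-V/def2-TZVP//B3LYP-D3(BJ)/def2-SVP in the gas phase that comes to -35.5 kcal/mol. Its geometry method has a reaction energy in electronic energy between the minima at the two ends of the path at B3LYP-D3(BJ)/def2-SVP in the gas phase that comes to -33.9 kcal/mol. The step has a reaction energy in electronic energy between the separate, relaxed molecules of the two sides at ωB97M-V/def2-TZVP//B3LYP-D3(BJ)/def2-SVP in the gas phase that comes to -35.2 kcal/mol. As for the energy of the whole step, the blind forecast of -46.0 kcal/mol for the reaction energy in electronic energy between the separate, relaxed molecules of the two sides at ωB97M-V/def2-TZVP//B3LYP-D3(BJ)/def2-SVP in the gas phase was 10.8 kcal/mol too low.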